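The question: for the step `C[BH-:8](C)[O+:9]=[C:7](C)C1CCC1>>C[B:8](C)[O:9][C@@H:7](C)C1CCC1`, how high is the barrier, how long are B8-H8 and H8-C7 at the transition state, and where on the path does that transition state stand?

At first sight the forecaster thought that the adduct was primed to hand H8 across to C7. It reasoned that C7 should be a strongly electrophilic centre in this charged adduct. The drawing on the left has B8 carrying two methyl groups and H8, with a formal negative charge. B8 is bound to O9, which carries a formal positive charge and a double bond to C7, and C7 bears a methyl group and the cyclobutyl ring. The drawing on the right has the former H8 bonded to C7, and O9 joined by single bonds to C7 and to B8, which now carries no formal charge. H8-C7 forms, B8-H8 breaks, and C7-O9 drops to a single bond. The step drawn here, read from left to right, is a hydride shift from boron to carbon in the Lewis adduct of a borane and a carbonyl compound.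

The forecaster argued that the product should lie far downhill, with a new carbon-hydrogen bond and a strong boron-oxygen bond in a neutral molecule. It inferred from that driving force that the transition state should come early. B8-H8 should then be stretched only modestly from its resting value, and H8-C7 should still be long. The forecaster thought that the two methyl groups on B8 should make H8 easier to release, which should lower the barrier. The methyl group and the cyclobutyl ring on C7 should temper its electrophilicity slightly, but the forecaster judged that C7 would remain a good acceptor. The geometry of the transfer should keep the barrier from being negligible. The forecaster concluded that the driving force and the polarisation of the adduct should still hold that barrier down. It guessed one figure for the barrier and one for each of the two lengths, and it expected an early transition state.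

Now the calculation, and the energies come first: barriers are counted from the reactant at its lowest located minimum; unless something else is named they are given in electronic energy, in the gas phase, at ωB97M-V/def2-TZVP//B3LYP-D3(BJ)/def2-SVP. The energy balance of the step is a reaction energy in electronic energy between the separate, relaxed molecules of the two sides at ωB97M-V/def2-TZVP//B3LYP-D3(BJ)/def2-SVP in the gas phase that comes to -40.3 kcal/mol. For the height of the step, the calculation gives a 12.2 kcal/mol barrier in electronic energy above the reactant at its lowest located minimum at ωB97M-V/def2-TZVP//B3LYP-D3(BJ)/def2-SVP in the gas phase. The blind forecast of 11.0 kcal/mol for the barrier in electronic energy above the reactant at its lowest located minimum at ωB97M-V/def2-TZVP//B3LYP-D3(BJ)/def2-SVP in the gas phase came out 1.2 kcal/mol too low, which counts as a hit.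

What form does the path take? The path runs in one stage.

The lengths are next, and the bond that breaks is B8-H8. The optimised reactant has B8-H8 measuring 1.23 Å at the reactant end of the path, and the saddle point has B8-H8 measuring 1.26 Å at the transition state. The forecast of 1.36 Å for B8-H8 came out 0.10 Å too long, which counts as a hit.

The bond that forms is H8-C7. The optimised product has H8-C7 measuring 1.10 Å at the product end of the path, and the saddle point has H8-C7 measuring 1.94 Å at the transition state. The forecast of 1.48 Å for H8-C7 came out 0.46 Å too short.

Turning from lengths to the bonds themselves, by bond order is meant the Wiberg bond order in the IAO basis, by charge the IAO charge, at B3LYP-D3(BJ)/def2-SVP. How far have the bonds come at the saddle point? The two bonds to H8 show a bond order of 0.10 for H8-C7 at the transition state and a bond order of 0.79 for B8-H8. The two bonds to O9 show a bond order of 1.42 for C7-O9 and a bond order of 0.49 for B8-O9. In terms of progress, H8-C7 has made 10% of its change in bond order, and B8-H8 has made 16% of its change in bond order. On average the two forming and breaking bonds stand at 13% of their change in bond order, with a synchronicity of 0.79 at the transition state. The blind forecast that the transition state would be early holds: the saddle point is early.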